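Notes to self on this one. Start at the reactant end, with every bond still as drawn: `C[CH:6]([OH:3])[CH2:5][NH:4]O>>C[CH:6]([NH:4]O)[CH2:5][OH:3]`. In plain form the reactant is `CC(O)CNO` and the product is `CC(CO)NO`.

Read the reactant along its chain. A methyl group is bonded to C6, C6 carries the hydroxyl oxygen O3, C6 is joined to the methylene carbon C5, and C5 is bonded to N4, which carries a hydrogen and a hydroxy group of its own. The product has the same atoms with O3 and N4 traded between the two carbons: N4 is on C6 and O3 is on C5. The methyl group stays on C6, and the nitrogen keeps its hydroxy group. So two bonds break, C6-O3 and C5-N4, and two form, C6-N4 and C5-O3. The reacting atoms C6, O3, C5 and N4 form a ring of four atoms at the transition state.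

Reading the drawing stops there. What I need from the calculation is how high the path goes, where the saddle point lies, and how the four bonds share out the change. Conventions, for when I come back to this: unless something else is named, an energy here is an electronic energy at B3LYP-D3(BJ)/def2-SVP in the gas phase, and a barrier is counted from the minimum at the reactant end of the path. Also, the charges are IAO charges and the bond orders are of Wiberg's kind, in the IAO basis.

Along the path, keep all four labels in view, and C6-O3 in particular. 23% into the stretch of the path in which the bonds change, the electronic energy at B3LYP-D3(BJ)/def2-SVP in the gas phase stands at 70.9 kcal/mol above the minimum at the reactant end of the path; C6-N4 is 2.00 Å long (bond order 0.18), C5-O3 is 2.25 Å long (0.05), C6-O3 is 1.92 Å long (0.65), C5-N4 is 1.58 Å long (0.88).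

Where does the transition state lie? The transition state lies at 50% of the stretch of the path in which the bonds change. How high is that saddle point? Computed, the climb comes out as a barrier in electronic energy above the minimum at the reactant end of the path at B3LYP-D3(BJ)/def2-SVP in the gas phase that comes to 98.2 kcal/mol. Beside it stands a barrier in electronic energy above the minimum at the reactant end of the path at ωB97M-V/def2-TZVP//B3LYP-D3(BJ)/def2-SVP in the gas phase that comes to 97.6 kcal/mol. How far have the bond changes come at this saddle point? Judged by how far the bond changes have come at the transition state, 50% on average (under 40% early, over 60% late), the transition state is central; the per cent of the stretch says where it lies on the way, which is another measure.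

O3 is the atom that changes partners on one side, N4 on the other. The path runs in one stage. Do C6-O3 and C5-O3 change together or one after the other? Along the path C6-O3 changes before C5-O3. In figures, C6-O3 reaches half of its change at 35% of the stretch of the path in which the bonds change, and C5-O3 reaches half of its change at 63% of that stretch. At the saddle point itself, C6-O3 is further along than C5-O3 at the transition state. For N4, C6-N4 reaches half of its change at 48% of the stretch of the path in which the bonds change, and C5-N4 reaches half of its change at 54% of that stretch.

Then the labels to watch are C5-O3 and C6-N4, the two bonds that form. 97% into the stretch of the path in which the bonds change, the electronic energy at B3LYP-D3(BJ)/def2-SVP in the gas phase stands at 36.6 kcal/mol above the minimum at the reactant end of the path; C6-N4 is 1.53 Å long (bond order 0.93), C5-O3 is 1.62 Å long (0.86), C6-O3 is 2.35 Å long (0.02), C5-N4 is 2.14 Å long (0.07). At 97% of that stretch the path is not yet at its end: the energy there lies 32.2 kcal/mol above the minimum at the product end of the path. Overall the calculation gives a reaction energy of 4.4 kcal/mol in electronic energy between the minima at the two ends of the path at B3LYP-D3(BJ)/def2-SVP in the gas phase.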